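`C[CH:6]=[N+:7]=[N-:9].C[C:1]#[C:8]CO>>C[C@@H:6]1[N:7]=[N:9][C:8](CO)=[C:1]1C`

`c1ccc([CH:6]=[N+:7]=[N-:9])cc1.C[C:1]#[C:8]CO>>C[C:1]1=[C:8](CO)[N:9]=[N:7][C@H:6]1c1ccccc1`

The pair shown is made of two reactions of a single class: each time, from left to right as drawn, a 1,3-dipolar cycloaddition of a diazo compound to an alkyne.

Both members use the same alkyne on the left-hand side: C1 and C8 are the triple-bonded carbons, with a methyl group on C1 and a hydroxymethyl group on C8. Its partner in each case is a diazo compound, a chain of C6, N7 and N9 with a plus charge on N7, a minus charge on N9 and one hydrogen on C6. The right-hand side is one molecule, a neutral five-membered ring of C6, N7, N9, C8 and C1. Two bonds are new there: C6-C1 and N9-C8. No bond breaks outright, but C6-N7 drops to a single bond and C1-C8 drops to a double bond. The formal charges on N7 and N9 are gone. The one group that is changed sits on C6: a methyl group in the methyl member, a phenyl group in the phenyl member. On the left-hand side it is attached to the diazo carbon, and on the right-hand side to the ring carbon between C1 and N7. In each member and on each side, it stands directly on an atom whose bonds change.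

Structures are not part of the comparison: reactants and products are those optimised at B3LYP-D3(BJ)/def2-SVP for both levels; what is compared throughout is the electronic reaction energy in the gas phase; reaction energies are ranked with their signs, the more negative being the lower, and not ranked at 1.0 kcal/mol or less apart; one definition serves both members: right-hand side less left-hand side, taken between the separate, relaxed molecules of the two sides.

The methyl member's reaction energy at M06-2X/def2-TZVP amounts to -54.5 kcal/mol, the phenyl member's to -48.1 kcal/mol, so that the methyl member lies 6.4 kcal/mol lower.

At ωB97M-V/def2-TZVP, -59.7 kcal/mol is computed as the reaction energy of the methyl member, -54.5 kcal/mol as that of the phenyl member; the difference comes to 5.2 kcal/mol, and the lower value belongs to the methyl member.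

The difference, the phenyl member's reaction energy less the methyl member's, is what a formal exchange would cost or give: the phenyl member's reaction forwards together with the methyl member's backwards.

Between M06-2X/def2-TZVP and ωB97M-V/def2-TZVP the shifts in reaction energy are -5.2 kcal/mol for the methyl member, -6.4 kcal/mol for the phenyl member; that takes the difference from +6.4 kcal/mol to +5.2 kcal/mol: a change of 1.2 kcal/mol.

From 491 reactions of this class 566 pairs were formed and counted: the median sizes are 5.2 kcal/mol for the shift of a reaction energy and 0.4 kcal/mol for the change of a difference; in eight pairs out of ten the change stays at 0.7 kcal/mol or less; for the 446 pairs that can be ranked at M06-2X/def2-TZVP, the ranking at ωB97M-V/def2-TZVP is the same in 436, reversed in none and too close to call in 10; this pair was itself counted for the class.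

Looking ahead to the next pair of this class, no correction is applied: the difference at M06-2X/def2-TZVP is taken over at ωB97M-V/def2-TZVP, and eight times out of ten that misses by 0.7 kcal/mol or less; the lower member stays the lower in 436 of 446 pairs that can be ranked; single reaction energies are shifted at least twice as much, 5.2 kcal/mol against 0.4 kcal/mol in the median; the counts compare one setting with the other and give no verdict on either level.

For this pair the rule is off by 1.2 kcal/mol, a miss outside the 0.7 kcal/mol that covers eight pairs in ten; and the methyl member keeps the lower reaction energy from M06-2X/def2-TZVP to ωB97M-V/def2-TZVP.

How often such an estimate holds was counted on some computed cases of the class; for further cases it may hold less often.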